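Start with the ring in `COC(=O)[C:3]1=[C:4](c2ccc([N+](=O)[O-])cc2)[CH2:2][N:5]=[N:8][CH2:9]1`: six atoms, C3, C4, C2, N5, N8, C9. The methyl ester group sits on C3 and the para-nitrophenyl group on C4, and those two carbons share the ring's carbon-carbon double bond. C2 is a methylene carbon attached to C4, and C9 is a methylene carbon attached to C3, so each substituted alkene carbon has one methylene neighbour. N5 and N8 share the ring's nitrogen-nitrogen double bond and carry no substituent. Each nitrogen has one carbon neighbour: N5 is bonded to C2, N8 to C9. Note the difference between the two carbon-nitrogen links: the carbon of C2-N5 is attached to the aryl-bearing C4, the carbon of C9-N8 to the ester-bearing C3.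

The step as drawn is `COC(=O)[C:3]1=[C:4](c2ccc([N+](=O)[O-])cc2)[CH2:2][N:5]=[N:8][CH2:9]1>>COC(=O)[C:3]([C:4](c1ccc([N+](=O)[O-])cc1)=[CH2:2])=[CH2:9].[N:5]#[N:8]`.

Bond by bond: C2-N5 breaks and C9-N8 breaks, so the ring is gone and N5 and N8 leave as a nitrogen molecule. N8-N5 becomes a triple bond in that molecule. On the carbon side, C2-C4 rises to a double bond, C3-C9 rises to a double bond and C4-C3 drops to a single bond. C2, C4, C3 and C9 end as an open diene with two methylene ends, the ester group still on C3 and the para-nitrophenyl group still on C4. Counting curved arrows, three electron pairs move round the ring: the pair of C2-N5 goes into C2-C4, the second pair of C4-C3 goes into C3-C9, and the pair of C9-N8 goes into N8-N5. How high is the saddle point between the ring and these two products?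

Each number in a solvent rests on single points at the gas-phase geometries, in electronic energy at B3LYP-D3(BJ)/def2-SVP, and is set against the gas phase; the barrier is counted from the minimum at the reactant end of the path; up to 0.5 kcal/mol counts as about the same. For this ring opening the calculation arrives at a barrier of 9.8 kcal/mol in the gas phase. With the conductor-like model, acetonitrile raises the barrier by 2.2 kcal/mol; toluene raises it by 1.2 kcal/mol. C2 and C9 each carry two hydrogens as drawn, in the ring and in the diene. With SMD, acetonitrile raises the barrier by 3.2 kcal/mol; toluene raises it by 1.7 kcal/mol. For acetonitrile SMD leaves the barrier 1.0 kcal/mol above the conductor-like model's, the larger of the two gaps between the models. Charges are IAO charges. The labelled atoms are the six ring atoms as drawn, C2 and C9 the methylene carbons, C3 and C4 the alkene carbons bearing the ester and the para-nitrophenyl group, N5 and N8 the ring nitrogens, and at them C2-N5 and C9-N8 break, C2-C4 and C3-C9 rise to double bonds, C4-C3 drops to a single bond and N8-N5 becomes a triple bond. At the transition state the labelled atoms bear about as much charge, signs aside, as at the reactant end of the path. In every 100 steps computed alike whose labelled atoms bear about as much charge, signs aside, at the transition state, acetonitrile in the conductor-like model lowers the barrier in 54, raises it in 13 and leaves it about the same in 33: this step belongs to the 13 with the higher barrier; in SMD acetonitrile raises this step's barrier.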